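How high is the barrier of this step, `CO[c:4]1[cH:8][cH:1]o[cH:9]1.C/[N:3]=[CH:2]/C1OCCO1>>CO[C:4]1=[CH:8][C@H:1]2O[C@@H:9]1[N:3](C)[C@H:2]2C1OCCO1`, and how much does that number depend on the level of theory?

Let us start with the bonds. Two bonds have to be made, C1-C2 and C9-N3, and none is drawn as broken. C2-N3 drops to a single bond. In the five-membered ring of `CO[c:4]1[cH:8][cH:1]o[cH:9]1`, C1-C8 and C4-C9 each drop to a single bond, and C8-C4 rises to a double bond. Now look at where the atoms sit. C1 and C9 are the two carbons bonded to the ring oxygen, and the methoxy group stands on C4. In `C/[N:3]=[CH:2]/C1OCCO1`, N3 carries a methyl group and C2 carries the ring with two oxygens. The ring oxygen stays bonded to C1 and C9, so it ends up as a bridge in `COC1=C[C@H]2O[C@@H]1N(C)[C@H]2C1OCCO1`.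

As drawn, from left to right, this step is a hetero-Diels-Alder reaction of a diene with a heterodienophile.

The saddle point and the minima on both sides were optimised at B3LYP-D3(BJ)/def2-SVP in the gas phase. At the saddle point the reacting atoms form a ring of six atoms, and the shape is endo. Every other level here is a single point on those optimised structures. So your question comes in three parts. How high is the barrier at the level of the optimisation? What does each other level give for the barrier and for the reaction energy? And how far does each barrier lie from the first one?

What follows is electronic energy at B3LYP-D3(BJ)/def2-SVP in the gas phase, with each barrier counted from the separated molecules, wherever nothing else is named.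

The level of the optimisation gives a 19.5 kcal/mol barrier in electronic energy above the separated molecules at B3LYP-D3(BJ)/def2-SVP in the gas phase. For the step as a whole, the calculation finds a reaction energy of -9.2 kcal/mol in electronic energy between the separate, relaxed molecules of the two sides at B3LYP-D3(BJ)/def2-SVP in the gas phase.

Take next the level with the same functional and another basis set. That single point comes to a 26.1 kcal/mol barrier in electronic energy above the separated molecules at B3LYP-D3(BJ)/def2-TZVP//B3LYP-D3(BJ)/def2-SVP in the gas phase, beside a reaction energy of -1.2 kcal/mol in electronic energy between the separate, relaxed molecules of the two sides at B3LYP-D3(BJ)/def2-TZVP//B3LYP-D3(BJ)/def2-SVP in the gas phase. With B3LYP-D3(BJ)/def2-SVP as the reference, B3LYP-D3(BJ)/def2-TZVP//B3LYP-D3(BJ)/def2-SVP gives a barrier, counted from the separated molecules, that is 6.6 kcal/mol higher, in electronic energy in the gas phase.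

The next level has a basis set of its own as well. Its single point yields a 31.1 kcal/mol barrier in electronic energy above the separated molecules at B3LYP/6-31G(d)//B3LYP-D3(BJ)/def2-SVP in the gas phase, and for the whole step a reaction energy of 2.1 kcal/mol in electronic energy between the separate, relaxed molecules of the two sides at B3LYP/6-31G(d)//B3LYP-D3(BJ)/def2-SVP in the gas phase. With B3LYP-D3(BJ)/def2-SVP as the reference, B3LYP/6-31G(d)//B3LYP-D3(BJ)/def2-SVP gives a barrier, counted from the separated molecules, that is 11.6 kcal/mol higher, in electronic energy in the gas phase.

Two other functionals remain, each with its own basis set. One of them gives a 21.8 kcal/mol barrier in electronic energy above the separated molecules at M06-2X/6-311+G(d,p)//B3LYP-D3(BJ)/def2-SVP in the gas phase, and the step carries a reaction energy of -11.0 kcal/mol in electronic energy between the separate, relaxed molecules of the two sides at M06-2X/6-311+G(d,p)//B3LYP-D3(BJ)/def2-SVP in the gas phase. With B3LYP-D3(BJ)/def2-SVP as the reference, M06-2X/6-311+G(d,p)//B3LYP-D3(BJ)/def2-SVP gives a barrier, counted from the separated molecules, that is 2.3 kcal/mol higher, in electronic energy in the gas phase.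

The other one gives a 24.2 kcal/mol barrier in electronic energy above the separated molecules at ωB97M-V/def2-TZVP//B3LYP-D3(BJ)/def2-SVP in the gas phase, together with a reaction energy of -11.1 kcal/mol in electronic energy between the separate, relaxed molecules of the two sides at ωB97M-V/def2-TZVP//B3LYP-D3(BJ)/def2-SVP in the gas phase. With B3LYP-D3(BJ)/def2-SVP as the reference, ωB97M-V/def2-TZVP//B3LYP-D3(BJ)/def2-SVP gives a barrier, counted from the separated molecules, that is 4.7 kcal/mol higher, in electronic energy in the gas phase.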